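Which groups sit on the reacting atoms of `Cc1ccc[n:5]c1.CC(C)[CH2:6][Br:2]>>Cc1ccc[n+:5]([CH2:6]C(C)C)c1.[Br-:2]`? N5 is the ring nitrogen of `Cc1ccc[n:5]c1`; it bears no substituent, and one ring atom lies between it and the carbon that carries the methyl group. C6 is the methylene carbon of `CC(C)[CH2:6][Br:2]`: it bears Br2 and is joined to a carbon with two methyl groups. What must happen can be read from the labels alone: N5-C6 forms, C6-Br2 breaks, the ring nitrogen carries a positive charge in `Cc1ccc[n+](CC(C)C)c1`, and bromine leaves as `[Br-]`. The step drawn here, read from left to right, is a Menshutkin-type alkylation of an azine at nitrogen by an alkyl halide.

What might one make of this with no calculation at hand? The forecaster reasoned that the methyl group should help N5 slightly as a nucleophile. It expected the branching one carbon away from C6 to raise the barrier. The forecaster thought that the polar medium should lower the barrier; it reasoned that neutral partners building an ion pair should keep the barrier up. Since bromide should leave easily, the forecaster expected C6-Br2 to change before N5-C6. The transition state was expected to sit centrally on the path. The forecaster pictured a single stage with one saddle point and no intermediate.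

Now to the atoms themselves. What follows is electronic energy at B3LYP-D3(BJ)/ma-def2-SVP (with p functions on hydrogen) in a conductor-like polarizable continuum model of acetonitrile wherever nothing else is named, with each barrier counted from the complex of the two partners; the geometries were optimised in that medium too. Bond orders are Wiberg bond orders in the IAO basis.

Look at N5 and C6: how far apart do they stand, and how firm is C6-Br2 by its bond order? At 1% of the stretch of the path in which the bonds change the electronic energy at B3LYP-D3(BJ)/ma-def2-SVP (with p functions on hydrogen) in a conductor-like polarizable continuum model of acetonitrile is 10.6 kcal/mol above the complex of the two partners, with N5-C6 at 2.69 Å (bond order 0.04), C6-Br2 at 2.07 Å (0.89).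

Where does the saddle point between N5 and C6 lie? The transition state lies at 41% of the stretch of the path in which the bonds change. The blind forecast that the transition state would be central does not hold: judged by how far the bond changes have come at the transition state, 36% on average (under 40% early, over 60% late), the transition state is early; the per cent of the stretch says where it lies on the way, which is another measure.

And what does it cost to reach that saddle point? The calculation returns a barrier of 22.2 kcal/mol in electronic energy above the complex of the two partners at ωB97M-V/def2-TZVP//B3LYP-D3(BJ)/ma-def2-SVP (with p functions on hydrogen) in a conductor-like polarizable continuum model of acetonitrile. Beside it stands a barrier of 17.1 kcal/mol in electronic energy above the complex of the two partners at B3LYP-D3(BJ)/ma-def2-SVP (with p functions on hydrogen) in a conductor-like polarizable continuum model of acetonitrile. The blind forecast of 26.0 kcal/mol for the barrier in electronic energy above the complex of the two partners at B3LYP-D3(BJ)/ma-def2-SVP (with p functions on hydrogen) in a conductor-like polarizable continuum model of acetonitrile lies 8.9 kcal/mol over the calculated value.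

Do C6-Br2 and N5-C6 change together or one after the other? The blind forecast that C6-Br2 would change before N5-C6 along the path has the numbers leaning in its favour: the bond orders put C6-Br2 ahead, though not by enough on every measure for a firm call. As for the shape of the path, the forecast that the path would run in one stage holds: the path has a single stage.

Past the saddle point, what remains of C6-Br2, and what has N5-C6 become? At 76% of the stretch of the path in which the bonds change the electronic energy at B3LYP-D3(BJ)/ma-def2-SVP (with p functions on hydrogen) in a conductor-like polarizable continuum model of acetonitrile is 5.8 kcal/mol above the complex of the two partners, with N5-C6 at 1.90 Å (bond order 0.66), C6-Br2 at 2.83 Å (0.11). The point at 76% of that stretch is not the path's end: its energy stands 31.0 kcal/mol above the minimum at the product end of the path. The step carries a -25.2 kcal/mol reaction energy in electronic energy between the minima at the two ends of the path at B3LYP-D3(BJ)/ma-def2-SVP (with p functions on hydrogen) in a conductor-like polarizable continuum model of acetonitrile.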